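What stays the same? Both reactions start from the ketene `O=C=C(Cl)Cl` and a terminal alkyne, and both end in a product with a four-membered carbon ring. For the trifluoromethyl member the step is drawn as `O=[C:7]=[C:4](Cl)Cl.CC(C)(C(F)(F)F)[C:9]#[CH:6]>>CC(C)(C(F)(F)F)[C:9]1=[CH:6][C:7](=O)[C:4]1(Cl)Cl`. Two bonds form, C4-C9 and C7-C6. C4 is the carbon with the two chlorines, C7 the carbonyl carbon, C6 the alkyne carbon with its hydrogen, and C9 the alkyne carbon with the substituent. The carbon joined to C9 carries two methyl groups in both members.

What is changed? The remaining group on that carbon: a trifluoromethyl group in one member, a chlorine in the other, whose alkyne is `[CH:6]#[C:9]C(C)(C)Cl`. The group sits on the neighbour of C9, an atom that gains a bond, and the group itself gains and loses none.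

That leaves open questions. What does the swap do to the barrier? What does each transition state look like? Where does each step end?

Any energy needs a stated basis: what follows is electronic energy at ωB97M-V/def2-TZVP on geometries from B3LYP-D3(BJ)/def2-SVP in the gas phase, with each barrier counted from the separated molecules, wherever nothing else is named. On the barrier, going from the trifluoromethyl member to the chloro member lowers the barrier in electronic energy above the separated molecules at ωB97M-V/def2-TZVP//B3LYP-D3(BJ)/def2-SVP in the gas phase by 1.7 kcal/mol, from 16.7 kcal/mol to 15.0 kcal/mol.

A barrier by itself leaves the saddle point unread. Judging how far a bond has come needs a scale too: the bond orders are of Wiberg's kind, in the IAO basis, at B3LYP-D3(BJ)/def2-SVP. C9 stands next to the change. The bond to ask about now is C4-C9, set against C7-C6. How do the two stand with the trifluoromethyl group in place? At the transition state of the trifluoromethyl member, C4-C9 is less advanced than C7-C6. And with the chlorine? C7-C6 is further along than C4-C9 at the transition state of the chloro member.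

Where on the path do these saddle points lie? The transition state is early in both members. How much of each bond's change has happened, and how evenly do the two bonds move? The two members are about the same in the mean share of their change in bond order that the two forming bonds have made, the share of its change in bond order that C4-C9 has made, the share of its change in bond order that C7-C6 has made and the synchronicity, all at the transition state.

The step's end still has to be known: the reaction energy in electronic energy between the separate, relaxed molecules of the two sides at ωB97M-V/def2-TZVP//B3LYP-D3(BJ)/def2-SVP in the gas phase for the trifluoromethyl member, -56.5 kcal/mol, is higher than that for the chloro member, -57.8 kcal/mol.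

One question remains: how does the pair look at the level that built the geometries? The barrier in electronic energy above the separated molecules at B3LYP-D3(BJ)/def2-SVP in the gas phase for the trifluoromethyl member, 9.7 kcal/mol, and that for the chloro member, 8.7 kcal/mol, are about the same.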